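Read as drawn, the two reactants `CS[C@H]1C[C@H:3]2[CH:2]=[N:1][C@:8]1(C)[N:9]=[N:4]2` and `COC(=O)[C@@H]1C[C@@H:3]2[CH:2]=[N:1][C@@:8]1(C)[N:9]=[N:4]2` share one bicyclic skeleton. C8 carries a methyl group and is bonded to N1, to N9 and to a ring carbon. C3 carries a hydrogen and links C2, N4 and a ring methylene, and N9 is double-bonded to N4. The one change sits on the ring carbon beside C8: a methylthio group in one member, a methoxycarbonyl group in the other. That carbon neither gains nor loses a bond in the reaction, which places the group next to a reacting atom and on none itself. The methylthio member runs as `CS[C@H]1C[C@H:3]2[CH:2]=[N:1][C@:8]1(C)[N:9]=[N:4]2>>CS[C@H]1C[CH:3]=[CH:2][N:1]=[C:8]1C.[N:4]#[N:9]`. In both members C8-N9 and N4-C3 break and dinitrogen leaves. C8-N1 rises to a double bond, C3-C2 rises to a double bond, N4-N9 rises to a triple bond, and C2-N1 drops to a single bond.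

From these structures alone the forecaster reasoned that the lone pair on N1 would feed into an empty orbital emerging at C8 as the nitrogen left (probably a mistake, since that lone pair lies in the imine plane and the C2-N1 π bond is better aligned to do this). That departure should build partial positive character at C8 and some negative character on the dinitrogen. The ester group should pull electron density away from this polarised centre and raise the barrier. The methylthio group should instead stabilise C8 and ease the departure of dinitrogen. The carbonyl oxygen lone pairs might also repel the negative charge on the leaving nitrogen. The forecaster expected the methylthio member to have the lower barrier and judged how wide the gap would be.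

The level is ωB97M-V/def2-TZVP//B3LYP-D3(BJ)/def2-SVP in the gas phase and the energies are given in electronic energy, unless something else is named; a barrier is counted from the reactant at its lowest located minimum. The blind forecast that the methylthio member would have the lower barrier holds: the barrier in electronic energy above the reactant at its lowest located minimum at ωB97M-V/def2-TZVP//B3LYP-D3(BJ)/def2-SVP in the gas phase for the methylthio member, 9.4 kcal/mol, is lower than that for the methoxycarbonyl member, 10.7 kcal/mol. As to the gap, the blind forecast of 1.2 kcal/mol for the gap by which the methylthio member would lie below the other, both barriers taken in electronic energy above the reactant at its lowest located minimum at ωB97M-V/def2-TZVP//B3LYP-D3(BJ)/def2-SVP in the gas phase, came out 0.1 kcal/mol too small, which counts as a hit. In the calculation, the barrier in electronic energy above the reactant at its lowest located minimum at ωB97M-V/def2-TZVP//B3LYP-D3(BJ)/def2-SVP in the gas phase of the methylthio member lies 1.3 kcal/mol below that of the methoxycarbonyl member.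

Attention now moves to the transition state of each member. The bonds to take up are C8-N9, at the atom beside the changed group, and then N4-C3, at the other bridgehead. By bond order is meant the Wiberg bond order in the IAO basis, at B3LYP-D3(BJ)/def2-SVP. Read by that measure, C8-N9 and N4-C3 are about equally far along at the transition state of the methylthio member, and C8-N9 and N4-C3 are about equally far along at the transition state of the methoxycarbonyl member. Across the pair, the two members are about the same in the mean share of their change in bond order that the two breaking bonds have made, the share of its change in bond order that C8-N9 has made, the share of its change in bond order that N4-C3 has made and the synchronicity, all at the transition state. The transition state is early in both members.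

At the end of the step, with dinitrogen released, the reaction energy in electronic energy between the separate, relaxed molecules of the two sides at ωB97M-V/def2-TZVP//B3LYP-D3(BJ)/def2-SVP in the gas phase for the methylthio member, -36.2 kcal/mol, is lower than that for the methoxycarbonyl member, -34.6 kcal/mol. The barriers can also be set side by side with the method that produced the geometries: the barrier in electronic energy above the reactant at its lowest located minimum at B3LYP-D3(BJ)/def2-SVP in the gas phase for the methylthio member, 6.0 kcal/mol, is lower than that for the methoxycarbonyl member, 7.2 kcal/mol.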